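`CO[C:7](C)=[C:3]=O.C[CH:2]=[O:9]`

Question: what barrier does the step below have in two kinds of calculation, where does that step stand among the steps of its class, and what allowance does this give for a next step of the class?

A methoxy group and a methyl group sit on C7, and a methyl group and one hydrogen sit on C2, in the reaction as drawn: `CO[C:7](C)=[C:3]=O.C[CH:2]=[O:9]>>CO[C@:7]1(C)[C:3](=O)[O:9][C@@H:2]1C`. As drawn, from left to right, this step is a [2+2] cycloaddition of a ketene with a carbonyl compound to a beta-lactone.

The ketene `CO[C:7](C)=[C:3]=O` carries its two groups on C7. C7 is double-bonded to C3, and C3 is double-bonded in turn to an unlabelled oxygen atom and bears no substituent. The partner `C[CH:2]=[O:9]` is acetaldehyde, in which C2 is double-bonded to O9 and O9 bears nothing else. Both molecules are neutral and open-chain, and neither has a stereocentre as drawn.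

Two bonds form in this step. C7-C2 forms between the ketene carbon that bears the methoxy group and the carbonyl carbon of the aldehyde. C3-O9 forms between the central ketene carbon and the aldehyde oxygen. C7-C3 drops to a single bond, and C2-O9 drops to a single bond. The double bond from C3 to the unlabelled oxygen stays as drawn.

The product `CO[C@:7]1(C)[C:3](=O)[O:9][C@@H:2]1C` holds a new four-membered ring. In it C7 bears the methoxy and methyl groups, C3 is a ring carbonyl carbon, and C2 keeps its methyl group and hydrogen. C7 and C2 are drawn as stereocentres with defined configurations.

Electronic energies in the gas phase, barriers from the separated molecules; both levels on geometries from B3LYP-D3(BJ)/def2-SVP. The barrier of this step: 19.2 kcal/mol at M06-2X/def2-TZVP; 19.5 kcal/mol at ωB97M-V/def2-TZVP; the move, +0.3 kcal/mol. Among the 357 steps of its class computed alike the median move is -0.9 kcal/mol; between -1.3 kcal/mol and 0.0 kcal/mol lie eight of ten: this step lies over the upper end of that span. The barrier at M06-2X/def2-TZVP with the class's median added came within 0.9 kcal/mol of the barrier at ωB97M-V/def2-TZVP in eight of ten or more of these steps: allow for as much on a next step of the class. This step's own sum, 18.3 kcal/mol, misses its barrier at ωB97M-V/def2-TZVP by 1.2 kcal/mol: more than the allowance.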